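`C/[N+:1]([CH2-:8])=[CH:5]/[C:6](C)=O.C[CH:7]=[CH2:2]`

Bonds C5-C2 and C8-C7 have to be made in `C/[N+:1]([CH2-:8])=[CH:5]/[C:6](C)=O.C[CH:7]=[CH2:2]>>C[N:1]1[CH2:8][C@@H:7](C)[CH2:2][C@@H:5]1[C:6](C)=O`: what else changes at the reacting atoms, and how high is the barrier of this step?

The step drawn here, read from left to right, is a 1,3-dipolar cycloaddition of an azomethine ylide to an alkene.

Two bonds form, C5-C2 and C8-C7, and C2-C7 drops to a single bond. No bond breaks in the drawing. In the ylide, N1 carries a formal positive charge and bears a methyl group, a double bond to C5 and a single bond to C8. C8 is a methylene carbon with a formal negative charge. C5 bears one hydrogen and an acetyl group, attached through its carbonyl carbon C6. The alkene is propene: C2 is its terminal methylene carbon, and C7 bears one hydrogen and a methyl group. C5, the acetyl-bearing end of the ylide, bonds to C2, and the methylene end C8 bonds to the methyl-bearing C7. The product is a neutral five-membered ring of N1, C8, C7, C2 and C5: N1 now bears three single bonds, C5 bears the acetyl group and one hydrogen, C7 bears the methyl group and one hydrogen, and C2 and C8 bear two hydrogens each.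

The two barriers told here count from the separated molecules; in this class two molecules meet at the saddle point; all at B3LYP-D3(BJ)/def2-SVP in the gas phase, the geometries and harmonic frequencies too. The path computed for this step runs through the endo saddle point, though the exo one is lower in energy. The zero-point energy is the vibrational energy left at absolute zero; the saddle point's share less the starting point's is added to the electronic barrier. The correction of +1.7 kcal/mol carries this step's electronic barrier, 3.5 kcal/mol, to the barrier with zero-point energy, 5.2 kcal/mol. The class is counted over 170 steps: their median correction is +1.5 kcal/mol, and four in five of them fall between +1.1 kcal/mol and +1.9 kcal/mol; the step told here lies inside that range. The class's lesson for a further step: electronic barrier plus 1.5 kcal/mol for the barrier with zero-point energy; a margin of 0.4 kcal/mol covered at least four in five counted steps. On this step the rule predicts 5.0 kcal/mol, the calculation finds 5.2 kcal/mol, 0.2 kcal/mol away, inside the margin.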